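`[CH:5]#[N+:7][O-:2].CC(=O)O[C:1]1=[CH:6]CCCC1`

Five atoms carry this step: C5, N7 and O2 of `C#[N+][O-]`, and C1 and C6 of `CC(=O)OC1=CCCCC1`, and at the saddle point these reacting atoms form a ring of five. The labelled equation is `[CH:5]#[N+:7][O-:2].CC(=O)O[C:1]1=[CH:6]CCCC1>>CC(=O)O[C@:1]12CCCC[C@H:6]1[O:2][N:7]=[CH:5]2`. In the drawn reactants, C5 is a terminal carbon bearing one hydrogen and is triply bonded to N7, which holds a formal positive charge; O2 holds the formal negative charge. In the other molecule C1 bears the acetoxy group and is doubly bonded to C6, which bears one hydrogen. Both carbons belong to a six-membered carbocycle.

What must happen can be read from the product `CC(=O)O[C@@:1]12[CH:5]=[N:7][O:2][C@@H:6]1CCCC2`. C5-C1 forms, and O2-C6 forms. C1-C6 drops to a single bond, while the triple bond between C5 and N7 is drawn as a double bond in the product. The formal charges are gone. The product holds two fused rings that share C1 and C6, with the acetoxy group at the ring junction on C1.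

The drawn structures give no energy. How high is the saddle point above the two separate molecules, and how does that number depend on the level at which it is evaluated? One set of geometries underlies the discussion: the saddle point and the minima on both sides were optimised at B3LYP-D3(BJ)/def2-SVP, and each other level enters as a single-point evaluation on those structures. As a convention, energies are given in electronic energy at B3LYP-D3(BJ)/def2-SVP in the gas phase, unless something else is named, and a barrier is counted from the separated molecules.

At the geometry's own level, the calculation gives a barrier in electronic energy above the separated molecules at B3LYP-D3(BJ)/def2-SVP in the gas phase that comes to 12.2 kcal/mol. It is accompanied by a reaction energy in electronic energy between the separate, relaxed molecules of the two sides at B3LYP-D3(BJ)/def2-SVP in the gas phase that comes to -41.7 kcal/mol.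

The first alternative keeps the same named functional and dispersion term and exchanges the basis set. The result is a barrier in electronic energy above the separated molecules at B3LYP-D3(BJ)/6-31G(d)//B3LYP-D3(BJ)/def2-SVP in the gas phase that comes to 10.1 kcal/mol. Stated as a shift, in electronic energy in the gas phase, the change from B3LYP-D3(BJ)/def2-SVP to B3LYP-D3(BJ)/6-31G(d)//B3LYP-D3(BJ)/def2-SVP lowers the barrier, counted from the separated molecules, by 2.1 kcal/mol. For the overall change this treatment yields a reaction energy in electronic energy between the separate, relaxed molecules of the two sides at B3LYP-D3(BJ)/6-31G(d)//B3LYP-D3(BJ)/def2-SVP in the gas phase that comes to -46.8 kcal/mol.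

What does the level that retains the geometry's basis set return? Here one finds a barrier in electronic energy above the separated molecules at ωB97X-D/def2-SVP//B3LYP-D3(BJ)/def2-SVP in the gas phase that comes to 16.6 kcal/mol. Against the reference, in electronic energy in the gas phase, the change from B3LYP-D3(BJ)/def2-SVP to ωB97X-D/def2-SVP//B3LYP-D3(BJ)/def2-SVP raises the barrier, counted from the separated molecules, by 4.3 kcal/mol. The companion quantity is a reaction energy in electronic energy between the separate, relaxed molecules of the two sides at ωB97X-D/def2-SVP//B3LYP-D3(BJ)/def2-SVP in the gas phase that comes to -47.4 kcal/mol.

The remaining level differs from the reference in both parts of its name. The computed value is a barrier in electronic energy above the separated molecules at M06-2X/6-311+G(d,p)//B3LYP-D3(BJ)/def2-SVP in the gas phase that comes to 17.3 kcal/mol. Alongside it stands a reaction energy in electronic energy between the separate, relaxed molecules of the two sides at M06-2X/6-311+G(d,p)//B3LYP-D3(BJ)/def2-SVP in the gas phase that comes to -48.1 kcal/mol. What is shown concerns these four levels and this saddle point alone, and for the final entry in electronic energy in the gas phase, the change from B3LYP-D3(BJ)/def2-SVP to M06-2X/6-311+G(d,p)//B3LYP-D3(BJ)/def2-SVP raises the barrier, counted from the separated molecules, by 5.1 kcal/mol.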